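What sits on the reacting atoms in `COC(=O)c1cc[c:4]([O:8]/[CH:7]=[N:1]/C)nc1>>COC(=O)c1cc[c:4]([N:1](C)[CH:7]=[O:8])nc1`? C4 is a carbon of the pyridine ring, bonded to the ring nitrogen on one side, and the ester group stands on the ring carbon across from it. O8 links C4 to C7, a carbon that carries one hydrogen and a double bond to N1, and N1 carries a methyl group. On the product side N1 stands on C4 and keeps its methyl group, while C7 is now a formyl carbon with O8 as its oxygen. Reading the two sides against each other, C4-N1 forms, C4-O8 breaks, O8-C7 rises to a double bond and C7-N1 drops to a single bond.

As drawn, from left to right, this step is a Chapman rearrangement.

What has to be known before any figure is trusted? To begin with, where the structures come from: the saddle point and the minima on both sides were optimised at B3LYP-D3(BJ)/def2-SVP in gas phase, and each other level named below is a single point on those geometries. Then come the open questions. How high is the barrier at that level? What figure does each other level put on the same saddle point, and how far does it lie from the first one? What becomes of the reaction energy?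

For the count itself, barriers are counted from the reactant at its lowest located minimum; unless something else is named they are given in electronic energy, in the gas phase, at B3LYP-D3(BJ)/def2-SVP. The calculation finds a barrier of 37.4 kcal/mol in electronic energy above the reactant at its lowest located minimum at B3LYP-D3(BJ)/def2-SVP in the gas phase. Beside it the calculation places a reaction energy in electronic energy between the separate, relaxed molecules of the two sides at B3LYP-D3(BJ)/def2-SVP in the gas phase that comes to -24.5 kcal/mol.

A sceptic does not stop at one level. Two of the others share one basis set and differ in the functional. What does the first of these say of the saddle point? It comes out with a barrier of 39.5 kcal/mol in electronic energy above the reactant at its lowest located minimum at M06-2X/def2-TZVP//B3LYP-D3(BJ)/def2-SVP in the gas phase. For the two ends it has a reaction energy in electronic energy between the separate, relaxed molecules of the two sides at M06-2X/def2-TZVP//B3LYP-D3(BJ)/def2-SVP in the gas phase that comes to -22.1 kcal/mol. Going from B3LYP-D3(BJ)/def2-SVP to M06-2X/def2-TZVP//B3LYP-D3(BJ)/def2-SVP, in electronic energy in the gas phase, raises the barrier, counted from the reactant at its lowest located minimum, by 2.1 kcal/mol.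

And the other level on that basis set? Its figure for the saddle point is a barrier of 34.9 kcal/mol in electronic energy above the reactant at its lowest located minimum at PBE0-D3(BJ)/def2-TZVP//B3LYP-D3(BJ)/def2-SVP in the gas phase. For the two ends it returns a reaction energy in electronic energy between the separate, relaxed molecules of the two sides at PBE0-D3(BJ)/def2-TZVP//B3LYP-D3(BJ)/def2-SVP in the gas phase that comes to -23.7 kcal/mol. Going from B3LYP-D3(BJ)/def2-SVP to PBE0-D3(BJ)/def2-TZVP//B3LYP-D3(BJ)/def2-SVP, in electronic energy in the gas phase, lowers the barrier, counted from the reactant at its lowest located minimum, by 2.5 kcal/mol.

The fourth level has a basis set of its own, and the same questions apply to it. Here the calculation arrives at a barrier of 36.7 kcal/mol in electronic energy above the reactant at its lowest located minimum at ωB97X-D/6-311+G(d,p)//B3LYP-D3(BJ)/def2-SVP in the gas phase. For the two ends there is a reaction energy in electronic energy between the separate, relaxed molecules of the two sides at ωB97X-D/6-311+G(d,p)//B3LYP-D3(BJ)/def2-SVP in the gas phase that comes to -24.9 kcal/mol. Going from B3LYP-D3(BJ)/def2-SVP to ωB97X-D/6-311+G(d,p)//B3LYP-D3(BJ)/def2-SVP, in electronic energy in the gas phase, moves the barrier, counted from the reactant at its lowest located minimum, by 0.7 kcal/mol, which counts as about the same.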